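Groups on the reacting atoms, straight off the drawing: `COC(=O)[C:3](S(C)(=O)=O)=[N+:6]=[N-:8].FC(F)(F)C[C:9]#[CH:4]>>COC(=O)[C@:3]1(S(C)(=O)=O)[N:6]=[N:8][CH:4]=[C:9]1CC(F)(F)F`. The step drawn here, read from left to right, is a 1,3-dipolar cycloaddition of a diazo compound to an alkyne.

In the diazo compound, C3 is the carbon of the diazo unit, and besides N6 it carries two groups: a methyl ester, bonded through its carbonyl carbon, and a methylsulfonyl group, bonded through sulfur. C3 bears no hydrogen. The chain runs C3, N6, N8, drawn with two double bonds, a formal positive charge on N6 and a formal negative charge on the end atom N8. In the alkyne, the triple bond joins C9 and C4. C4 is the terminal carbon and bears one hydrogen. C9 bears a methylene group, and that methylene carries the trifluoromethyl group.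

The labels fix which ends pair up: the carbon end of the diazo unit, C3, pairs with the substituted alkyne carbon, C9, and the nitrogen end, N8, pairs with the terminal carbon, C4. C3-C9 forms, a new bond between two carbons. N8-C4 forms, a new bond between nitrogen and carbon. Then C3-N6 drops to a single bond, and C9-C4 drops to a double bond. N6-N8 is drawn as a double bond on both sides of the arrow.

The product has a new five-membered ring, and both formal charges are gone. C3 now has four different neighbours, the ester carbon, sulfur, N6 and C9, and is drawn as a stereocentre. The new carbon-carbon double bond of the ring has the hydrogen on C4 and the side chain on C9.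

Counted from the separated molecules: electronic energies, gas phase, geometries from B3LYP-D3(BJ)/def2-SVP throughout. This step's barrier is 21.3 kcal/mol at M06-2X/def2-TZVP and 18.8 kcal/mol at ωB97M-V/def2-TZVP: it moves by -2.5 kcal/mol. Among the 226 steps of its class computed alike the median move is -1.9 kcal/mol; between -2.4 kcal/mol and -1.4 kcal/mol lie eight of ten: this step lies under the lower end of that span. The barrier at M06-2X/def2-TZVP with the class's median added came within 0.5 kcal/mol of the barrier at ωB97M-V/def2-TZVP in eight of ten or more of these steps: allow for as much on a next step of the class. This step's own sum, 19.4 kcal/mol, misses its barrier at ωB97M-V/def2-TZVP by 0.6 kcal/mol: more than the allowance.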